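A: Start with what is drawn. The open molecule is `C=C(O)N=O`, with labels `O[C:8]([N:4]=[O:5])=[CH2:1]`. C8 carries three things: a hydroxy group, the methylene carbon C1 through a double bond, and the nitroso nitrogen N4, which is doubly bonded to O5.

B: And the product?

A: `O[C:8]1=[N:4][O:5][CH2:1]1`, a ring of four atoms as drawn, made of C8, N4, O5 and C1. The hydroxy group is still on C8.

B: Then name the bonds.

A: C1-O5 forms. C8-C1 drops to a single bond. C8-N4 rises to a double bond. N4-O5 drops to a single bond. The reacting atoms make a ring of four atoms at the saddle point.

B: What would one say from the structures alone, with no number at hand?

A: The forecaster reasoned that this is a closure redistributing four electrons of a conjugated chain onto a small ring. It reasoned that conjugation is given up on closing, so the product should lie above the open form. The forecaster pictured a saddle point with the ring already assembled, and it expected that point to come late and to look like the product.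

B: And the hydroxy group?

A: The forecaster thought that it pushes electron density through C8 toward the nitroso end and stabilises the open form, but mistook the direction: the hydroxy group donates toward the methylene carbon C1. From that mistaken premise it reasoned that this stabilisation would have to be surrendered, so the barrier should be raised and should be a high one. The forecaster saw no part for the hydroxy group in the bonding and expected no intermediate, only one smooth maximum.

B: Now the path itself. What conventions apply?

A: For the energies, barriers are counted from the minimum at the reactant end of the path; unless something else is named they are given in electronic energy, in the gas phase, at B3LYP-D3(BJ)/def2-SVP. For the bonding, the bond orders are of Wiberg's kind, in the IAO basis and the charges are IAO charges.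

B: Where do C1 and O5 stand near the reactant end of the stretch?

A: In the calculation, at 4% of the stretch of the path in which the bonds change the electronic energy at B3LYP-D3(BJ)/def2-SVP in the gas phase is 19.0 kcal/mol above the minimum at the reactant end of the path, with C1-O5 at 2.31 Å (bond order 0.18).

B: Where on that stretch is the top?

A: The computed path says that the transition state comes at 47% of the stretch of the path in which the bonds change. On its position: the blind forecast that the transition state would be late does not hold: judged by how far the bond changes have come, the transition state is central.

B: How high is it?

A: The saddle point stands for a barrier in electronic energy above the minimum at the reactant end of the path at B3LYP-D3(BJ)/def2-SVP in the gas phase that comes to 38.2 kcal/mol. A single point on the same geometry yields a barrier in electronic energy above the minimum at the reactant end of the path at ωB97M-V/def2-TZVP//B3LYP-D3(BJ)/def2-SVP in the gas phase that comes to 38.8 kcal/mol.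

B: And the height against what was said beforehand?

A: The blind forecast of 38.0 kcal/mol for the barrier in electronic energy above the minimum at the reactant end of the path at B3LYP-D3(BJ)/def2-SVP in the gas phase was 0.2 kcal/mol too low, which counts as a hit.

B: Look at the new bond again beyond the top.

A: There, at 74% of the stretch of the path in which the bonds change the electronic energy at B3LYP-D3(BJ)/def2-SVP in the gas phase is 29.5 kcal/mol above the minimum at the reactant end of the path, with C1-O5 at 1.86 Å (bond order 0.85).

B: Does any second feature appear between the two ends?

A: As to the profile, the blind forecast that the path would run in one stage holds: the path has a single stage.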